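`N/[C:3](O)=[C:6](/O)[C:9]([CH:4]=O)=[CH2:7]`

Student: In this rearrangement the formyl group seems to hop from one carbon to another. What does the path between the two structures look like?

Tutor: Start with the bonds. One bond has to be made, C3-C4, and one has to be broken, C9-C4. Everything else hangs on that pair. Here is the labelled reaction: `N/[C:3](O)=[C:6](/O)[C:9]([CH:4]=O)=[CH2:7]>>N[C@@:3](O)([CH:4]=O)[C:6](O)=[C:9]=[CH2:7]`.

Read the reactant `N/[C:3](O)=[C:6](/O)[C:9]([CH:4]=O)=[CH2:7]` atom by atom. C4 is the carbon of the aldehyde group, and it is attached to C9. C9 also carries the terminal methylene C7 through a double bond, and it is joined by a single bond to C6. C6 bears a hydroxyl group and is doubly bonded to C3, which bears an amino group and a second hydroxyl group. In the product `N[C@@:3](O)([CH:4]=O)[C:6](O)=[C:9]=[CH2:7]` the aldehyde carbon C4 is attached to C3, which now has four single bonds. C6-C3 drops to a single bond, and C6-C9 rises to a double bond. That leaves C9 with two double bonds, one to C6 and one to C7, an allene unit.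

Now look at which atoms take part. C4 leaves C9 and arrives at C3, and C6 bridges those two carbons. So C3, C6, C9 and C4 make up a four-membered ring at the transition state, while C7 stays outside that ring.

The drawings leave several things open. How far apart are C3 and C4 where the bond changes begin? Where along the path does the transition state lie? How high is it?

Two conventions are needed to follow the path. On energies, what follows is electronic energy at B3LYP-D3(BJ)/def2-SVP in the gas phase wherever nothing else is named, with each barrier counted from the minimum at the reactant end of the path. On the bonding measures, the bond orders are of Wiberg's kind, in the IAO basis and the charges are IAO charges.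

Look at the gap between C3 and C4, and at the bond that still holds the aldehyde carbon to C9. 1% into the stretch of the path in which the bonds change, the electronic energy at B3LYP-D3(BJ)/def2-SVP in the gas phase stands at 37.0 kcal/mol above the minimum at the reactant end of the path; C3-C4 is 2.72 Å long (bond order 0.02), C9-C4 is 1.51 Å long (0.98).

The next thing to watch is the same pair of contacts near the middle of the stretch. 51% into that stretch the energy stands at 58.8 kcal/mol; C3-C4 is 2.02 Å long (bond order 0.27), C9-C4 is 1.54 Å long (0.91).

Where is the top? In the calculation, the transition state comes at 68% of the stretch of the path in which the bonds change. As for its character, judged by how far the bond changes have come, the transition state is central.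

Do the two bonds stand level at that point? The computed bond orders say that at the transition state, C9-C4 is less advanced than C3-C4. As for the shape of the whole event, along the path the bonds change in one stage.

That leaves the height. The path itself shows a barrier in electronic energy above the minimum at the reactant end of the path at B3LYP-D3(BJ)/def2-SVP in the gas phase that comes to 70.9 kcal/mol. A single-point energy on the same geometries yields a barrier in electronic energy above the minimum at the reactant end of the path at ωB97M-V/def2-TZVP//B3LYP-D3(BJ)/def2-SVP in the gas phase that comes to 65.5 kcal/mol.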